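`[H]/N=N/[C:8](=[N:3]\[H])[C:6](=O)[N:2](O)[CH3:5]`

Start with the bonds. N3-H5 forms. C5-H5 breaks. That is the whole transfer: a hydrogen leaves the methyl carbon C5 and lands on the imine nitrogen N3.

I write the reactant down with its labels, `[H]/N=N/[C:8](=[N:3]\[H])[C:6](=O)[N:2](O)[CH3:5]`. C5 hangs on N2, N2 on the carbonyl carbon C6, C6 on C8, and C8 carries N3. I count the atoms that take part: H5, C5, N2, C6, C8, N3. At the saddle point the reacting atoms form a ring of six atoms.

Now the skeleton between the two ends. C5-N2 rises to a double bond. C8-N3 drops to a single bond. C6-C8 rises to a double bond, and the bond from C6 to its oxygen drops to a single bond. The product is `[H]/N=N/[C:8]([NH2:3])=[C:6](\[O-])[N+:2](O)=[CH2:5]`. As drawn, N2 bears a positive formal charge and the oxygen on C6 a negative one. The diazene arm on C8 and the hydroxyl group on N2 stay as they are.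

The saddle point and the minima on both sides were optimised at B3LYP-D3(BJ)/def2-SVP. Every other level here is a single point on those structures.

What is open? How high is the barrier at the geometry's own level? What do the three other levels give for the same step? By how much does each differ from the geometry's own level?

I fix the convention once: what follows is electronic energy at B3LYP-D3(BJ)/def2-SVP in the gas phase wherever nothing else is named, with each barrier counted from the minimum at the reactant end of the path.

For the climb to the saddle point the calculation finds a 37.8 kcal/mol barrier in electronic energy above the minimum at the reactant end of the path at B3LYP-D3(BJ)/def2-SVP in the gas phase.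

Next the same name with the dispersion term left off, where the step has a 38.3 kcal/mol barrier in electronic energy above the minimum at the reactant end of the path at B3LYP/def2-SVP//B3LYP-D3(BJ)/def2-SVP in the gas phase.

Then I turn to the two levels with the other basis set. One of them yields a 47.1 kcal/mol barrier in electronic energy above the minimum at the reactant end of the path at M06-2X/def2-TZVP//B3LYP-D3(BJ)/def2-SVP in the gas phase.

The remaining one comes out with a 49.0 kcal/mol barrier in electronic energy above the minimum at the reactant end of the path at ωB97M-V/def2-TZVP//B3LYP-D3(BJ)/def2-SVP in the gas phase.

Now the reaction energies, in the same order of levels. At the geometry's own level the step has a reaction energy of 16.5 kcal/mol in electronic energy between the minima at the two ends of the path at B3LYP-D3(BJ)/def2-SVP in the gas phase.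

Computed next is a reaction energy of 16.9 kcal/mol in electronic energy between the minima at the two ends of the path at B3LYP/def2-SVP//B3LYP-D3(BJ)/def2-SVP in the gas phase.

After that I note a reaction energy of 19.3 kcal/mol in electronic energy between the minima at the two ends of the path at M06-2X/def2-TZVP//B3LYP-D3(BJ)/def2-SVP in the gas phase.

The fourth entry is a reaction energy of 21.7 kcal/mol in electronic energy between the minima at the two ends of the path at ωB97M-V/def2-TZVP//B3LYP-D3(BJ)/def2-SVP in the gas phase.

Only now the shifts of the barrier, level by level. In electronic energy in the gas phase, the change from B3LYP-D3(BJ)/def2-SVP to B3LYP/def2-SVP//B3LYP-D3(BJ)/def2-SVP moves the barrier, counted from the minimum at the reactant end of the path, by 0.6 kcal/mol, which counts as about the same.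

In electronic energy in the gas phase, the change from B3LYP-D3(BJ)/def2-SVP to M06-2X/def2-TZVP//B3LYP-D3(BJ)/def2-SVP raises the barrier, counted from the minimum at the reactant end of the path, by 9.4 kcal/mol.

In electronic energy in the gas phase, the change from B3LYP-D3(BJ)/def2-SVP to ωB97M-V/def2-TZVP//B3LYP-D3(BJ)/def2-SVP raises the barrier, counted from the minimum at the reactant end of the path, by 11.2 kcal/mol.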